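`C=[C:3](O)/[C:1](C)=[N:4]\[CH:6]=N/C`

Student: What happens to the bonds in this step, and what does it cost?

Tutor: Start with what is drawn, because the groups tell you where to look. C3 carries a hydroxyl group and a terminal methylene, and it is joined to C1. C1 carries a methyl group and is double-bonded to N4. N4 is joined by a single bond to C6, a carbon with one hydrogen, and C6 is double-bonded to a nitrogen that bears a methyl group. Here is the reaction as drawn: `C=[C:3](O)/[C:1](C)=[N:4]\[CH:6]=N/C>>C=[C:3](O)/[CH:6]=N\C.C[C:1]#[N:4]`. Compare the two sides. C3-C6 forms, C3-C1 breaks and C6-N4 breaks, while C1-N4 rises to a triple bond. The cyano group leaves with the methyl group on C1, and the reacting atoms C3, C1, N4 and C6 make a ring of four atoms at the transition state.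

Now reason as a forecaster did from these structures alone. The forecaster reasoned that the enol carbon C3 should push into the imine carbon C6. It expected C3-C6 to change before C3-C1. The forecaster judged that the transition state would be central. The forecaster concluded that the path would run in two stages, with the fragmentation completing behind the saddle. The forecaster thought the departing nitrile should lower the barrier. A four-membered arrangement and a carbon-carbon bond to cut should hold the barrier up.

Now we can walk the path in the calculation. Barriers are counted from the minimum at the reactant end of the path; unless something else is named they are given in electronic energy, in the gas phase, at B3LYP-D3(BJ)/def2-SVP. One more convention: the bond orders are of Wiberg's kind, in the IAO basis.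

Take the bonds at C3 and C6 on the climb. 50% into the stretch of the path in which the bonds change, the electronic energy at B3LYP-D3(BJ)/def2-SVP in the gas phase stands at 80.4 kcal/mol above the minimum at the reactant end of the path; C3-C6 is 2.08 Å long (bond order 0.20), C3-C1 is 1.84 Å long (0.70), C6-N4 is 1.81 Å long (0.66).

Where does the transition state lie? The transition state lies at 62% of the stretch of the path in which the bonds change.

Turn to C3-C6, C3-C1 and C6-N4 at that point. At the transition state, C3-C6 is less advanced than C3-C1, and C6-N4 and C3-C1 are about equally far along at the transition state. The blind forecast that the transition state would be central holds: the three forming and breaking bonds have made 56% of their change in bond order at the transition state, on average: by that measure (under 40% early, over 60% late) it is central; where it lies on the way, in per cent of the stretch, is another measure. As for the sequence, the blind forecast that C3-C6 would change before C3-C1 along the path has the numbers leaning against it: they put C3-C1 ahead, though not by enough on every measure for a firm call.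

How high is that point? Its height comes out as a 98.6 kcal/mol barrier in electronic energy above the minimum at the reactant end of the path at ωB97M-V/def2-TZVP//B3LYP-D3(BJ)/def2-SVP in the gas phase. For the path itself, the climb stands at a 96.0 kcal/mol barrier in electronic energy above the minimum at the reactant end of the path at B3LYP-D3(BJ)/def2-SVP in the gas phase. The blind forecast of 45.0 kcal/mol for the barrier in electronic energy above the minimum at the reactant end of the path at B3LYP-D3(BJ)/def2-SVP in the gas phase lies 51.0 kcal/mol under the calculated value.

Now read C3-C6 once more, with C3-C1 and C6-N4 beside it. 99% into the stretch of the path in which the bonds change, the electronic energy at B3LYP-D3(BJ)/def2-SVP in the gas phase stands at 40.6 kcal/mol above the minimum at the reactant end of the path; C3-C6 is 1.56 Å long (bond order 0.95), C3-C1 is 2.38 Å long (0.04), C6-N4 is 2.30 Å long (0.05). At 99% of that stretch the path is not yet at its end: the energy there lies 32.1 kcal/mol above the minimum at the product end of the path. The whole step carries an 8.5 kcal/mol reaction energy in electronic energy between the minima at the two ends of the path at B3LYP-D3(BJ)/def2-SVP in the gas phase.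

And the stages of the path? The blind forecast that the path would run in two stages does not hold: the path has a single stage.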